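In `CCC(=O)[C:8]#[N+:3][S-:4].COC(=O)[C:7]#[C:1]C(F)(F)F>>CCC(=O)[c:8]1[n:3][s:4][c:1](C(F)(F)F)[c:7]1C(=O)OC`, every reacting carbon carries a substituent as drawn: a propanoyl group on C8, a methyl ester group on C7 and a trifluoromethyl group on C1. The step drawn here, read from left to right, is a 1,3-dipolar cycloaddition of a nitrile sulfide to an alkyne.

The nitrile sulfide `CCC(=O)[C:8]#[N+:3][S-:4]` is a chain of C8, N3 and S4, with a triple bond between C8 and N3, a formal positive charge on N3 and a formal negative charge on S4. The ketone carbonyl carbon stands next to C8, and an ethyl group completes the ketone. N3 carries nothing beyond C8 and S4, and S4 carries nothing beyond N3. The alkyne `COC(=O)[C:7]#[C:1]C(F)(F)F` has its triple bond between C7 and C1, and neither of these carbons bears a hydrogen. The ester carbonyl carbon stands next to C7, with a methoxy group on it; next to C1 stands the carbon of the trifluoromethyl group, with its three fluorine atoms.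

Two bonds form in this step: C8-C7 and S4-C1. No bond breaks. C8-N3, a triple bond in the nitrile sulfide, and C7-C1, a triple bond in the alkyne, both remain as bonds of the new ring. The product `CCC(=O)[c:8]1[n:3][s:4][c:1](C(F)(F)F)[c:7]1C(=O)OC` is a five-membered ring of three carbons, one nitrogen and one sulfur, and it bears no formal charges. Going round the ring from C8, the atoms are N3, S4, C1 and C7. Each substituent stays on the carbon that carried it. The ketone and ester groups thus stand on neighbouring ring carbons, C8 and C7, and the trifluoromethyl group stands on C1, the ring carbon bonded to S4.

The drawing settles which atoms are joined. It gives no distance and no energy, and it leaves open how far C8-C7 and S4-C1 have come at the saddle point, and where this step stands among others of its class. The calculation follows a path from the saddle point down to both ends, and the question is put to that path.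

Counted from the complex of the two partners, the energies are electronic, at B3LYP-D3(BJ)/def2-SVP in the gas phase; how far a bond has come is measured by the share made of its change in Wiberg bond order from end to end of the path. 9.7 kcal/mol up to the saddle point, -77.8 kcal/mol from end to end of the path. The saddle point has C8-C7 at 2.41 Å (bond order 0.18) and S4-C1 at 2.68 Å (bond order 0.21). At the saddle point the two forming bonds have come 16% of their way on the mean; its class, 205 steps computed alike, has a median of 18%, with eight of ten from 16% to 20%: this step lies at the lower edge of that span, within a point of its end. These steps split at their median reaction energy, -75.4 kcal/mol: the more downhill half has its saddle points at a median of 17%, the other half at 19%: in this class the bonds have come less far at the saddle points of the more downhill steps; this step is of the more downhill half. Its class beside two others computed alike, in the order of their median reaction energies; each gives that median and the median of how far the bonds have come at the saddle points: this step's class, 205 steps: -75.4 kcal/mol, 18%; a four-electron ring opening of a 2H-oxete, 209 steps: -27.6 kcal/mol, 48%; a loss of dihydrogen from a cyclohexa-1,4-diene to an arene, 45 steps: -3.4 kcal/mol, 47%. Eight of ten or more of the steps of this step's class keep within 2 points of its median; allow for as much on a next step of the class; less far the more downhill that next step is. On the same geometries the more reliable ωB97M-V/def2-TZVP gives this step a reaction energy of -89.1 kcal/mol. At ωB97M-V/def2-TZVP the median reaction energy for this step's class would be about -83 kcal/mol in place of -75.4 kcal/mol.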